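Which number is the barrier of this step, when one saddle point can be quoted in several ways?

Let us start with the drawing: `C/[N:3]=[N+:2](\C)[N-:6]c1ccc(F)cc1.Br[C:8]#[CH:1]>>C[N:3]1[N:2](C)[N:6](c2ccc(F)cc2)[CH:1]=[C:8]1Br`. N3 carries a methyl group. N2, in the middle of the nitrogen chain, carries another methyl group and the formal positive charge. N6 carries the formal negative charge and a fluorophenyl ring. On the alkyne, C8 bears the bromine and C1 bears a hydrogen. N3-C8 and N6-C1 are the two bonds that form, and the reacting atoms make a ring of five atoms.

The step drawn here, read from left to right, is a 1,3-dipolar cycloaddition of an azimine to an alkyne.

The forecaster expected a high-lying occupied orbital on the azimine, and it expected the bromine to lower the empty orbital of the alkyne. It reasoned that bending the alkyne and pyramidalising the nitrogens would cost energy. It reasoned that the barrier would come from the balance of these effects. The forecaster reasoned that a carbon-carbon triple bond and a nitrogen-nitrogen double bond would give way to two carbon-nitrogen single bonds and a carbon-carbon double bond. It expected the charge separation to be quenched as well. It thought the two nitrogen-nitrogen single bonds of the ring would hold the release of energy back.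

Now to the figures. Barriers are counted from the separated molecules; unless something else is named they are given in electronic energy, in the gas phase, at ωB97M-V/def2-TZVP//B3LYP-D3(BJ)/def2-SVP. The calculation finds a barrier of 15.3 kcal/mol in electronic energy above the separated molecules at ωB97M-V/def2-TZVP//B3LYP-D3(BJ)/def2-SVP in the gas phase. The blind forecast of 14.0 kcal/mol for the barrier in electronic energy above the separated molecules at ωB97M-V/def2-TZVP//B3LYP-D3(BJ)/def2-SVP in the gas phase was 1.3 kcal/mol too low, which counts as a hit.

That is the bare electronic figure, and we can now go through the other kinds of energy one at a time. Next on the ladder stands a barrier of 15.9 kcal/mol in electronic energy with zero-point energy above the separated molecules at ωB97M-V/def2-TZVP//B3LYP-D3(BJ)/def2-SVP in the gas phase. Then comes a barrier of 15.3 kcal/mol in enthalpy above the separated molecules at ωB97M-V/def2-TZVP//B3LYP-D3(BJ)/def2-SVP in the gas phase. Free energy is the following rung, and going from electronic energy to free energy (harmonic, 1 atm) at B3LYP-D3(BJ)/def2-SVP in the gas phase raises the barrier, counted from the separated molecules, by 11.9 kcal/mol. The figure for this kind is a barrier of 27.2 kcal/mol in free energy (harmonic, 1 atm) above the separated molecules at ωB97M-V/def2-TZVP//B3LYP-D3(BJ)/def2-SVP in the gas phase. Treating the low modes after Grimme yields a barrier of 27.8 kcal/mol in free energy (low modes after Grimme, 1 atm) above the separated molecules at ωB97M-V/def2-TZVP//B3LYP-D3(BJ)/def2-SVP in the gas phase.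

The standard state says at which concentration of each dissolved species a free energy is counted, and that choice is a convention. The molar standard state brings a barrier of 25.3 kcal/mol in free energy (harmonic, 1 M) above the separated molecules at ωB97M-V/def2-TZVP//B3LYP-D3(BJ)/def2-SVP in the gas phase. Its partner with the low modes after Grimme is a barrier of 25.9 kcal/mol in free energy (low modes after Grimme, 1 M) above the separated molecules at ωB97M-V/def2-TZVP//B3LYP-D3(BJ)/def2-SVP in the gas phase.

Now the starting point of the count. The other zero is the complex of the two partners, and from there the calculation reports a barrier of 20.1 kcal/mol in electronic energy above the complex of the two partners at ωB97M-V/def2-TZVP//B3LYP-D3(BJ)/def2-SVP in the gas phase. The molar free-energy figure from that zero is a barrier of 23.5 kcal/mol in free energy (harmonic, 1 M) above the complex of the two partners at ωB97M-V/def2-TZVP//B3LYP-D3(BJ)/def2-SVP in the gas phase. Counted from the complex of the two partners the barrier in electronic energy at B3LYP-D3(BJ)/def2-SVP in the gas phase is 6.2 kcal/mol higher than counted from the separated molecules. One caution: in a basis of this size each partner borrows the other's basis functions once the two are close, which lowers the complex and the transition state by a few kcal/mol against the separated molecules (basis-set superposition).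

Last, let us see where the step leads. The path shows a -46.9 kcal/mol reaction energy in electronic energy between the minima at the two ends of the path at B3LYP-D3(BJ)/def2-SVP in the gas phase. The step has a -49.3 kcal/mol reaction energy in electronic energy between the minima at the two ends of the path at ωB97M-V/def2-TZVP//B3LYP-D3(BJ)/def2-SVP in the gas phase. The two sides show a -61.4 kcal/mol reaction energy in electronic energy between the separate, relaxed molecules of the two sides at ωB97M-V/def2-TZVP//B3LYP-D3(BJ)/def2-SVP in the gas phase. The blind forecast of -45.0 kcal/mol for the reaction energy in electronic energy between the separate, relaxed molecules of the two sides at ωB97M-V/def2-TZVP//B3LYP-D3(BJ)/def2-SVP in the gas phase was 16.4 kcal/mol too high.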